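`C[C:5](C)=[O+:4][O-:1].Fc1ccccc1CC[SH:9]`

Two methyl groups sit on C5, and two methylene groups lie between S9 and a benzene ring, in the reaction as drawn: `C[C:5](C)=[O+:4][O-:1].Fc1ccccc1CC[SH:9]>>C[C:5](C)([O:4][OH:1])[S:9]CCc1ccccc1F`. The step drawn here, read from left to right, is an addition of the S-H bond of a single thiol molecule across a carbonyl oxide, computed in the gas phase.

What does the left-hand side hold at its reacting atoms? The carbonyl oxide is a chain of C5, O4 and O1. C5 is double-bonded to O4, which bears the formal positive charge, and O1, the chain's terminal atom, bears the formal negative charge.

What does the thiol bring? S9 bears H9 and a methylene group at the end of the chain. The benzene ring carries a fluorine atom on the ring carbon next to the one that bears the chain.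

What stands on the right-hand side? Both molecules have become one neutral molecule with no formal charges. C5 has single bonds to O4 and S9 beside its methyl groups. O1 bears the former H9 and closes a hydroperoxy group with O4, while S9 links C5 to the chain and is now a sulfide sulfur.

Which bonds differ between the two sides? Two bonds form and one breaks. C5-S9 is a new bond, joining the carbon of the carbonyl oxide to the sulfur of the thiol. O1-H9 is the second new bond, and S9-H9 is lost: H9 passes from S9 to O1. C5-O4 drops to a single bond.

The geometries come from B3LYP-D3(BJ)/def2-SVP and stay the same at both levels; reaction energies are differences between the separate, relaxed molecules of the two sides; electronic energies in the gas phase are used throughout. This step's reaction energy reads -44.2 kcal/mol at M06-2X/def2-TZVP and -43.3 kcal/mol at ωB97M-V/def2-TZVP: a shift of +0.9 kcal/mol. Over 92 counted steps of this class, the shift has a median of +0.9 kcal/mol, eight of ten from +0.7 kcal/mol to +1.2 kcal/mol; among those counted, this step lies inside that span. For a further step in this class, add 0.9 kcal/mol to the value at M06-2X/def2-TZVP, and the result estimates that step's reaction energy at ωB97M-V/def2-TZVP, allowing 0.3 kcal/mol, as far as that span reaches from the median; the margin is on the shift between the two levels alone, not on how accurate either level is. On this step -44.2 kcal/mol plus 0.9 kcal/mol gives -43.3 kcal/mol, which is the value computed at ωB97M-V/def2-TZVP to the tenth; taken over unchanged, the value at M06-2X/def2-TZVP would lie 0.9 kcal/mol from the one at ωB97M-V/def2-TZVP.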